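The forecaster could see only the drawn structures, the list of bonds that change, the method and the medium; no energy, no length and no bond order from the calculation was available to it. The drawn reaction is `COC(=O)C[N+:1](=[CH2:3])[O-:9].C1[CH:8]=[CH:6]1>>COC(=O)C[N:1]1[CH2:3][C@H:8]2C[C@H:6]2[O:9]1`. In the names used from here on, partner A is `[CH2:3]=[N+:1]([O-:9])CC(=O)OC`, which bears N1, C3 and O9, and partner B is `[CH:6]1=[CH:8]C1`, which bears C6 and C8. In partner A, N1 carries a formal positive charge and is drawn with a double bond to the unsubstituted methylene carbon C3, while O9 carries the formal negative charge; a methylene group on N1 links it to the methyl ester. Partner B is a three-membered ring with a double bond between C6 and C8. In the product, C3-C8 and O9-C6 are new bonds, so a five-membered ring of N1, C3, C8, C6 and O9 is fused to the three-membered ring. C3-N1 drops to a single bond, and C8-C6 drops to a single bond as well.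

The forecaster reasoned that the carbon end of partner A, bearing no substituent, would be readily available for bonding. It thought that the ester group, standing one atom away from the reacting centres, would leave the geometry of bond formation almost untouched. The forecaster judged the small ring to be the decisive feature, since turning two trigonal carbons into tetrahedral ones should release a great deal of energy. The step was therefore expected to be strongly exothermic, and the forecaster inferred that the transition state would lie toward the reactant side, with long forming bonds and a low barrier. The forecaster mistook the carbon end of partner A for the more nucleophilic terminus, which in a nitrone like this one is the oxygen, and also assumed that the carbon end would be the more polarisable, so the carbon-carbon contact was expected to be the shorter of the two.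

The reacting atoms form a ring of five atoms at the endo saddle point, which has a single imaginary frequency of 358i cm-1. On the carbon side, the optimised structure has a C3-C8 distance of 2.29 Å at the transition state; the forecast of 2.22 Å for C3-C8 came out 0.07 Å too short, which counts as a hit. On the oxygen side, the same geometry shows an O9-C6 distance of 2.23 Å, and for this contact the forecast of 2.30 Å for O9-C6 came out 0.07 Å too long, which counts as a hit. However, the guess that the carbon-carbon contact would be the shorter of the two at the saddle point did not hold.

How far have the bonds changed at that point? For what comes next, charges are IAO charges and bond orders are Wiberg bond orders in the IAO basis, at B3LYP-D3(BJ)/def2-SVP. By this count, C3-C8 has covered 28% of the way to its product bond order at the transition state, and O9-C6 has covered 25% of the way to its product bond order. The bond of partner B keeps a C8-C6 bond order of 1.60, and the calculation also finds a synchronicity of 0.94 at the transition state. Regarding the place of the saddle point along the path, the blind forecast that the transition state would be early holds: this is an early transition state.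

There remain the energies, and what follows is electronic energy at ωB97M-V/def2-TZVP on geometries from B3LYP-D3(BJ)/def2-SVP in the gas phase wherever nothing else is named, with each barrier counted from the separated molecules. The calculation gives a reaction energy in electronic energy between the separate, relaxed molecules of the two sides at ωB97M-V/def2-TZVP//B3LYP-D3(BJ)/def2-SVP in the gas phase that comes to -61.6 kcal/mol. At the level of the geometries the climb comes out as a barrier in electronic energy above the separated molecules at B3LYP-D3(BJ)/def2-SVP in the gas phase that comes to 0.9 kcal/mol. The refined energies yield a barrier in electronic energy above the separated molecules at ωB97M-V/def2-TZVP//B3LYP-D3(BJ)/def2-SVP in the gas phase that comes to 5.1 kcal/mol. The blind forecast of 6.5 kcal/mol for the barrier in electronic energy above the separated molecules at ωB97M-V/def2-TZVP//B3LYP-D3(BJ)/def2-SVP in the gas phase came out 1.4 kcal/mol too high, which counts as a hit.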